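`FC(F)(F)[C:6]#[CH:2].C[S:1][OH:9]>>C[S@@:1](/[CH:2]=[CH:6]/C(F)(F)F)=[O:9]`

`COC(=O)c1ccc([C:6]#[CH:2])cc1.C[S:1][OH:9]>>COC(=O)c1ccc(/[CH:6]=[CH:2]/[S@:1](C)=[O:9])cc1`

As drawn, from left to right, either reaction is a syn addition of a sulfenic acid to an alkyne over five centres, giving the vinyl sulfoxide.

A single group separates the two drawings: the substituent on C6 of the alkyne. The trifluoromethyl member carries a carbon with three fluorines there. The 4-(methoxycarbonyl)phenyl member carries a benzene ring there, joined to C6 through one ring carbon and bearing a methoxycarbonyl group at the para position. In each member C6 is the internal carbon of a terminal alkyne, triple-bonded to C2, and C2 holds the terminal hydrogen. The partner is the same in both: a sulfenic acid with a methyl group on S1, S1 bonded to O9, and O9 bonded to H9.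

Two bonds form in each reaction, C6-H9 and C2-S1, and one breaks, O9-H9. H9 passes from O9 to C6, and S1 attaches to C2. C6-C2, drawn triple in the alkyne, is drawn double in the product. O9 stays on S1, and the link between them is drawn double in the product. The varied group sits directly on a reacting atom: C6, which gains the bond to the former H9. C2, the atom next to C6, gains the bond to S1. Each product is a vinyl sulfoxide. In it S1 bears the methyl group, O9 and C2, while C6 bears the former H9 and the varied group, and the former H9 and S1 stand on the same side of the double bond.

The geometries come from B3LYP-D3(BJ)/def2-SVP for both levels; gaps of 1.0 kcal/mol or less are left uncalled; the zero of both barriers is the separated molecules; the kind of energy and the medium stay the same throughout: electronic energy, in the gas phase. For the trifluoromethyl member the barrier at B3LYP/def2-SVP is 8.2 kcal/mol, for the 4-(methoxycarbonyl)phenyl member it is 14.8 kcal/mol; the trifluoromethyl member's is the lower by 6.6 kcal/mol. The barriers at B3LYP-D3(BJ)/def2-SVP are 3.3 kcal/mol for the trifluoromethyl member and 9.3 kcal/mol for the 4-(methoxycarbonyl)phenyl member; the trifluoromethyl member's is the lower by 6.0 kcal/mol. With the change of level the trifluoromethyl member's barrier moves by -4.9 kcal/mol and the 4-(methoxycarbonyl)phenyl member's by -5.5 kcal/mol; taken as the 4-(methoxycarbonyl)phenyl member's barrier less the trifluoromethyl member's, the gap is +6.6 kcal/mol at B3LYP/def2-SVP and +6.0 kcal/mol at B3LYP-D3(BJ)/def2-SVP, a move of 0.6 kcal/mol. Taking the counted pairs of the class together, 212 pairs of 169 reactions, a gap moves by 0.5 kcal/mol in the median where a barrier moves by 6.9 kcal/mol (sizes alone), and by 1.2 kcal/mol or less in eight pairs of ten; where the gap is called at B3LYP/def2-SVP, in 98 pairs, the order holds at B3LYP-D3(BJ)/def2-SVP in 79, turns in none and is too close to call in 19; the count takes in this pair too. If a further pair of this class is in question, the gap at B3LYP/def2-SVP stands for the gap at B3LYP-D3(BJ)/def2-SVP, give or take 1.2 kcal/mol in eight cases of ten; a single barrier is another matter: its median move, 6.9 kcal/mol, is at least twice the gap's, 0.5 kcal/mol; these numbers leave aside how near either level comes to the truth. For this pair the gap's move is 0.6 kcal/mol: within the 1.2 kcal/mol that covers eight cases of ten; and the order stands: the lower barrier is the trifluoromethyl member's at B3LYP/def2-SVP and at B3LYP-D3(BJ)/def2-SVP.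

How often such an estimate holds was counted on some computed cases of the class; for further cases it may hold less often.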